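Which bonds have to be made and broken in `C[C:3]([CH3:9])=[C:4](C)[C:6](c1ccc(Br)cc1)=[O:5]>>C[C:3](=[CH2:9])/[C:4](C)=[C:6](/c1ccc(Br)cc1)[OH:5]`? H9-O5 has to form and H9-C9 has to break. The drawing asks for more than the transfer of H9: C9-C3 rises to a double bond, C4-C6 rises to a double bond, C3-C4 drops to a single bond and C6-O5 drops to a single bond.

As drawn, from left to right, this step is a [1,5] sigmatropic shift of hydrogen from a methyl group, cis to the carbonyl group, to the oxygen of an enone or enal, giving a dienol.

A careful reader wants to know what stands behind any barrier quoted for this change. Where was the saddle point located? At B3LYP-D3(BJ)/def2-SVP in the gas phase, and the minima on both sides were optimised there as well. Each other level here is a single point on those structures. Three questions are open. How high is the barrier at the level of the geometry? What does each other level give for it? How large is each difference?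

Unless something else is named, an energy here is an electronic energy at B3LYP-D3(BJ)/def2-SVP in the gas phase and a barrier is counted from the reactant at its lowest located minimum. For the level of the geometry, the calculation finds a barrier that comes to 27.9 kcal/mol in electronic energy above the reactant at its lowest located minimum at B3LYP-D3(BJ)/def2-SVP in the gas phase.

What do the single points give for the same saddle point? The first brings a barrier that comes to 28.0 kcal/mol in electronic energy above the reactant at its lowest located minimum at B3LYP/def2-SVP//B3LYP-D3(BJ)/def2-SVP in the gas phase. The second brings a barrier that comes to 27.4 kcal/mol in electronic energy above the reactant at its lowest located minimum at PBE0-D3(BJ)/def2-TZVP//B3LYP-D3(BJ)/def2-SVP in the gas phase. The third brings a barrier that comes to 31.9 kcal/mol in electronic energy above the reactant at its lowest located minimum at ωB97X-D/def2-TZVP//B3LYP-D3(BJ)/def2-SVP in the gas phase.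

The other end of the path needs the same scrutiny. What energy separates the reactant `CC(C)=C(C)C(=O)c1ccc(Br)cc1` from the dienol `C=C(C)/C(C)=C(\O)c1ccc(Br)cc1`? The level of the geometry yields an 11.3 kcal/mol reaction energy in electronic energy between the reactant and the product, each at its lowest located minimum at B3LYP-D3(BJ)/def2-SVP in the gas phase. The first single point yields an 11.6 kcal/mol reaction energy in electronic energy between the reactant and the product, each at its lowest located minimum at B3LYP/def2-SVP//B3LYP-D3(BJ)/def2-SVP in the gas phase. The second yields a 10.0 kcal/mol reaction energy in electronic energy between the reactant and the product, each at its lowest located minimum at PBE0-D3(BJ)/def2-TZVP//B3LYP-D3(BJ)/def2-SVP in the gas phase. The third yields an 11.6 kcal/mol reaction energy in electronic energy between the reactant and the product, each at its lowest located minimum at ωB97X-D/def2-TZVP//B3LYP-D3(BJ)/def2-SVP in the gas phase.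

That leaves the last question, and each barrier has to be set against the level of the geometry to answer it. Going from B3LYP-D3(BJ)/def2-SVP to B3LYP/def2-SVP//B3LYP-D3(BJ)/def2-SVP, in electronic energy in the gas phase, moves the barrier, counted from the reactant at its lowest located minimum, by 0.1 kcal/mol: the two values count as about the same. Then comes the second single point: going from B3LYP-D3(BJ)/def2-SVP to PBE0-D3(BJ)/def2-TZVP//B3LYP-D3(BJ)/def2-SVP, in electronic energy in the gas phase, moves the barrier, counted from the reactant at its lowest located minimum, by 0.5 kcal/mol: the two values count as about the same. The third remains to be checked: going from B3LYP-D3(BJ)/def2-SVP to ωB97X-D/def2-TZVP//B3LYP-D3(BJ)/def2-SVP, in electronic energy in the gas phase, raises the barrier, counted from the reactant at its lowest located minimum, by 4.0 kcal/mol.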